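Which bonds have to be made and broken in `Brc1ccc([C:7]2=[CH:4][CH:2]=[CH:8]C[CH2:6]2)cc1>>Brc1ccc([C:7]2=[CH:6]C[CH2:8][CH:2]=[CH:4]2)cc1`?

The step drawn here, read from left to right, is a [1,5]-sigmatropic hydrogen shift.

One bond to hydrogen forms and one breaks: H6-C8 is the new bond, and H6-C6 is lost. Both of these bonds involve the same hydrogen, H6, which starts on C6 and ends on C8.

What does the reactant look like? It is a six-membered carbon ring with two conjugated double bonds and two neighbouring methylene carbons. A para-bromophenyl group stands on one end of the diene.

Where do the named atoms sit in that ring? C7 bears the para-bromophenyl group and is double-bonded to C4. C4 is singly bonded to C2, and C2 is double-bonded to C8. C8 is joined to an unlabelled methylene carbon, which is joined to C6, and C6 is singly bonded back to C7. C6 is the second methylene carbon, and H6 is one of its two hydrogens.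

What sits at the atoms that trade the hydrogen? C6 and C8 carry only hydrogen and ring carbons, and the unlabelled methylene carbon is bonded to both of them.

What becomes of the ring bonds between them? C6-C7 rises to a double bond, and C4-C2 rises to a double bond. C7-C4 drops to a single bond, and C2-C8 drops to a single bond.

What is new in the product? Its conjugated diene now runs over C6, C7, C4 and C2, with the para-bromophenyl group on the inner carbon C7. C6 now bears one hydrogen, and C8 is a methylene carbon holding the former H6.

The geometries come from B3LYP-D3(BJ)/def2-SVP; the barriers, electronic energies in the gas phase, count from the reactant at its lowest located minimum. This step's barrier is 44.6 kcal/mol at B3LYP-D3(BJ)/def2-SVP and 45.2 kcal/mol at B3LYP-D3(BJ)/def2-TZVP: it moves by +0.6 kcal/mol. The class's own record, 502 steps computed alike: a median move of +1.4 kcal/mol, eight of ten from +0.7 kcal/mol to +1.9 kcal/mol: this step lies under the lower end of that span. For a next step of this class computed alike: add the class's median to the barrier at B3LYP-D3(BJ)/def2-SVP and allow for 0.7 kcal/mol: so near the sum came to the barrier at B3LYP-D3(BJ)/def2-TZVP in eight of ten or more of these steps. Tried on this step: 46.0 kcal/mol expected, 45.2 kcal/mol found at B3LYP-D3(BJ)/def2-TZVP: off by 0.8 kcal/mol, outside the allowance.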